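A: Here is the molecule. `C[N:3](C)[CH:5]1[CH2:6][CH2:4][N:1](N(Cc2ccncn2)[C@H]2CCCc3cccnc32)[CH2:2][CH2:7]1`

B: Start at the pyrimidine ring at the far end. Its methylene link leads to an unlabelled nitrogen, and that nitrogen also holds the stereocentre carbon of a bicycle, a pyridine fused to a saturated carbocycle.

A: The third bond of that nitrogen goes to N1, and there the walk enters a piperidine ring. From N1 it runs along N1-C2, C2-C7 and C7-C5, and returns through C5-C6, C6-C4 and C4-N1. C5 carries N3 with its two methyl groups, across the ring from N1.

B: The moving part is that ring, the chain C6-C4-N1-C2-C7-C5, while the arms on N1 and the dimethylamino group are carried along. The step is a piperidine ring moving out of its chair.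

A: Which chair is the starting one?

B: The chair is the one in which N3 on C5 is equatorial.

A: The source of both energies and geometries is OrbMol v2 (a neural network potential). Before those results, tell me the blind forecast.

B: The forecaster began from the familiar cost of taking a cyclohexane chair to a twist-boat, with a climb through a crest and a shallower stay in the twist form. It judged that nitrogen in place of a ring carbon softened the torsions around C4-N1 and C2-N1, which trimmed the barrier a little. It saw N3 and the hydrazine-type group on N1 across the ring from each other, and reasoned that a well-chosen twist held both pseudo-equatorial without a flagpole contact, with the dimethylamino group merely riding along. It gave the group on N1 greater weight, as the exocyclic nitrogen wanted its lone pair roughly perpendicular to that of N1 and the arms crowded the ring's alpha hydrogens. Flattening at N1 on the way up added some strain, it thought, though adjustment at N1 and rotation of the arms relieved it, leaving a small net penalty. It committed to a barrier near that of cyclohexane and a product a little above the parent twist form.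

A: Now the calculation. Counting starts at the first minimum, with gas-phase electronic energy, where nothing else is named.

B: The ring crosses a barrier of 10.0 kcal/mol in electronic energy.

A: The path started from a single initial conformer.

B: On the barrier in electronic energy the forecaster said 10.5 kcal/mol, which is 0.5 kcal/mol too high.

A: The thermal treatment gives a free energy barrier of 9.8 kcal/mol at 298 K (Grimme's treatment of low modes).

B: The potential imitates ωB97M-V/def2-TZVPD.

A: What shape does the ring reach?

B: The ring begins as a chair and ends as a twist-boat.

A: The ring's puckering amplitude reads 0.55 Å at the top of the barrier, against 0.54 Å in the chair and 0.78 Å in the twist-boat.

B: The sum of the three bond angles at N1 is about 350° in the chair, 350° at the top of the barrier and about 345° in the twist-boat.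

A: The end lies 3.0 kcal/mol above the start in electronic energy.

B: In free energy at 298 K, end minus start is 3.2 kcal/mol. The step also has 7.0 kcal/mol in electronic energy for the reverse step.

A: The guess for end minus start in electronic energy, 5.8 kcal/mol, came out 2.8 kcal/mol too high.

B: The step stops before the other chair, which was not calculated.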